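`c1cccc2[nH]c(SCC(=O)N(C[CH:3]=[CH2:1])c3[c:5]c(C(=O)O)ccc3O)nc21`

The bonds to name are C1-C5 and C1-C3, in this step: `c1cccc2[nH]c(SCC(=O)N(C[CH:3]=[CH2:1])c3[c:5]c(C(=O)O)ccc3O)nc21>>[nH]1c2ccccc2nc1SCC(N1C[CH:3][CH2:1][c:5]2c1c(O)ccc2C(O)=O)=O`. In kind, the step is a closure of a six-membered ring by an aryl radical onto an allyl group.

What changes at these atoms? C1-C5 is the new bond: it forms between C5, the ring carbon that carries the unpaired electron in the reactant, and C1, the terminal methylene carbon of the allyl group. C1-C3 is the double bond of that allyl group, and it drops to a single bond in the product, where C3 carries the unpaired electron. The drawing marks no bond as breaking.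

Which groups stand beside the reacting atoms? C5 lies between two ring carbons: one bears the carboxylic acid group, the other the amide nitrogen. That nitrogen is joined to C3 through a methylene carbon, and it also carries an acyl chain with a sulfur-linked benzimidazole.

How far apart are C1 and C5 at the saddle? The optimised structure has C1-C5 at 2.39 Å at the transition state, against a C1-C5 distance of 1.51 Å at the product end of the path.

And has the allyl double bond stretched at that saddle point? The calculation sets a C1-C3 distance of 1.32 Å at the reactant end of the path beside a C1-C3 separation of 1.34 Å at the saddle and a C1-C3 distance of 1.49 Å in the path's last minimum.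

How high is the barrier to this closure, and where does the step finish? Here barriers start from the minimum at the start of the path, in gas-phase free energy (low modes after Grimme, 298 K, 1 atm). OrbMol v2 (a neural network potential) provided both geometries and energies. The closure has a 2.3 kcal/mol barrier. The step comes with a reaction energy that comes to -37.6 kcal/mol between the minima at either end. One initial conformer stands behind the barrier. The potential imitates ωB97M-V with def2-TZVPD.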